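`C[Si](C)(C)[C:1]#[N+:6][O-:9].C[C:4]1=[CH:3]C1`

Notes for later. Bonds to make and break: C1-C4 forms, O9-C3 forms, C1-N6 drops to a double bond and C4-C3 drops to a single bond, all in the same step. N6-O9 is drawn as a single bond on both sides of the arrow. Whole thing with labels on: `C[Si](C)(C)[C:1]#[N+:6][O-:9].C[C:4]1=[CH:3]C1>>C[Si](C)(C)[C:1]1=[N:6][O:9][C@@H:3]2C[C@:4]12C`.

One molecule is trimethylsilyl nitrile oxide, `C[Si](C)(C)[C:1]#[N+:6][O-:9]`. Its three reacting atoms run C1, N6, O9 in that order. C1 carries the trimethylsilyl group and nothing else besides N6, N6 has a formal positive charge, and O9 has a formal negative charge. Three methyl groups sit on the silicon, so the silicon is directly attached to a reacting atom and its methyl groups are one atom further out.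

The other molecule is methylcyclopropene, `C[C:4]1=[CH:3]C1`, a ring of three carbons. C3 and C4 are its two alkene carbons, and the third ring atom is an unlabelled methylene carbon bonded to both. C4 bears the methyl group and C3 bears one hydrogen, so the two alkene ends carry different groups.

The product is `C[C@]12C[C@H]1ON=C2[Si](C)(C)C`, neutral as drawn, with no formal charges left. Labelled, it reads `C[Si](C)(C)[C:1]1=[N:6][O:9][C@@H:3]2C[C@:4]12C`. It has two fused rings. The new ring has five atoms: C1, N6, O9, C3, C4. The three-membered ring survives, made of C3, C4 and the methylene carbon, and the two rings share C3 and C4. The trimethylsilyl group stays on C1, now a ring atom. The methyl group stays on C4, whose four neighbours are now that methyl, C1, C3 and the methylene carbon, so C4 has no hydrogen. C3 keeps its hydrogen and now also carries O9. C3 and C4 are both drawn as stereocentres.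

A card of this reaction's class is counted over 54 reactions that we have computed ourselves, each with a path that joins its two ends; each is, as drawn, a 1,3-dipolar cycloaddition of a nitrile oxide to an alkene; all of them pair a nitrile oxide with a cyclopropene. Energies are electronic energies at ωB97M-V/def2-TZVP//B3LYP-D3(BJ)/def2-SVP in the gas phase; a barrier counts from the separated molecules. From 8.6 kcal/mol to 12.7 kcal/mol run the middle eight tenths of the card's barriers; the median of all is 9.7 kcal/mol. As an estimate for a member left out, the median of the others has a mean absolute error of 1.4 kcal/mol; for 70% of the members it lies within two kcal/mol. Left out in its turn, this reaction is given 9.7 kcal/mol. The calculation gives a barrier of 17.1 kcal/mol. Against the card's middle eight tenths this barrier lies over the span's upper end. The estimate is 7.4 kcal/mol too low; this miss is larger than the card's mean error, 1.4 kcal/mol. At the saddle point, for C1-C4 the card's middle eight tenths run from 2.26 Å to 2.31 Å, the card's estimate is 2.28 Å, the calculated length 2.24 Å; for O9-C3 the card's middle eight tenths run from 2.35 Å to 2.52 Å, the card's estimate is 2.43 Å, the calculated length 2.28 Å. By how far its bonds have changed, this is an early transition state.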